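Which bonds have to be made and broken in `COc1cccc(C(C)(C)[S@@H+:4][SiH2-:9])c1>>COc1cccc(C(C)(C)[S:4][SiH3:9])c1`? Si9-H4 forms and S4-H4 breaks.

As drawn, from left to right, this step is a shift of a hydrogen from sulfur to silicon in the Lewis adduct of a silylene with a single thiol molecule, the second half of the insertion into the S-H bond, computed in the gas phase.

What does the reactant hold at its reacting atoms? S4 carries a formal positive charge and has three partners: H4, Si9 and a carbon that also bears two methyl groups and a benzene ring. Si9 carries a formal negative charge, and its partners are S4 and two hydrogens that bear no label.

What stands on the ring? The ring has six carbons. A methoxy group stands on one of them, meta to the ring carbon joined to the carbon that bears S4.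

What does the product hold at the same atoms? The product carries no formal charge. S4 has two partners, Si9 and the carbon with the two methyl groups. Si9 has four partners: S4, the former H4 and the two unnamed hydrogens.

A solvent model enters by single points alone, on the geometries optimised in the gas phase; each barrier stands above the reactant at its lowest located minimum; every barrier here is an electronic energy at B3LYP-D3(BJ)/def2-SVP.

This step's barrier is 18.2 kcal/mol in the gas phase and 21.3 kcal/mol in a conductor-like polarizable continuum model of acetonitrile; the shift with the change of medium is +3.1 kcal/mol.

In the class as counted, 141 steps, this change of medium moves the barrier by +3.7 kcal/mol in the median; +2.8 kcal/mol to +4.6 kcal/mol covers eight of ten steps; this step is not one of the counted; it lies within that span.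

If a further step of this class is in question, add 3.7 kcal/mol to the value in the gas phase, and the result estimates that step's barrier in the conductor-like model of acetonitrile, plus or minus 0.9 kcal/mol, the span's greatest distance from the median; the margin is as wide as the shift scatters in the class and says nothing of a model's accuracy.

Carried out on this step, the rule gives 18.2 kcal/mol plus 3.7 kcal/mol, that is 21.9 kcal/mol, beside 21.3 kcal/mol computed in the conductor-like model of acetonitrile; the gap, 0.6 kcal/mol, lies inside the margin; without the 3.7 kcal/mol of the rule the gap is 3.1 kcal/mol.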